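The forecaster saw the structures, the bonds that change, the level, the medium and the question, and it saw no energy, no length and no bond order from the calculation. The structures were these: `CS[C:7](=[S:9])[O:5][C@H:6](CCCOC(C)=O)[CH3:2]>>CS[C:7]([SH:9])=[O:5].CC(=O)OCCC[CH:6]=[CH2:2]`. As drawn, from left to right, this step is a Chugaev elimination.

On the left, C7 carries a methyl group through a sulfur atom, a double bond to S9 and a single bond to O5. O5 joins C7 to C6. C6 bears one hydrogen, the methyl carbon C2 and a chain of three methylene groups that ends in the ester group. On the right, the former H2 stands on S9, so H2-S9 forms while H2-C2 and C6-O5 break. C2-C6 rises to a double bond, which gives a terminal alkene that keeps the chain and the ester group. O5-C7 rises to a double bond and C7-S9 drops to a single bond, and the small fragment carries its hydrogen on S9. The reacting atoms H2, C2, C6, O5, C7 and S9 form a ring of six atoms at the transition state.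

The forecaster reasoned that the carbon losing the hydrogen would gain no help from substituents, since it was a methyl group. A terminal, monosubstituted alkene should push the barrier up. A secondary C6 should support positive character as the carbon-oxygen bond loosens, and that should lower the barrier a bit. The remote ester group was expected to stay a spectator. Sulfur was expected to be a good hydrogen acceptor in this cyclic arrangement. The forecaster argued that a strong carbon-oxygen double bond in place of a weaker carbon-sulfur double bond would give a thermodynamic pull on the barrier. The forecaster judged that these effects would settle on one figure for the barrier.

For the geometry, the forecaster pictured the hydrogen roughly midway between C2 and S9. It inferred a stretched H2-C2 bond and an H2-S9 distance still longer than its final value, and it guessed a value for each. The hydrogen transfer and the carbon-oxygen cleavage should both be partly advanced at the saddle point, and the transition state should be central between reactant and product.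

The height of the climb is the next question. What follows is electronic energy at ωB97M-V/def2-TZVP on geometries from B3LYP-D3(BJ)/def2-SVP in the gas phase, with each barrier counted from the minimum at the reactant end of the path, wherever nothing else is named. On the geometries optimised at B3LYP-D3(BJ)/def2-SVP, the saddle point's and those of the minima on both sides, the barrier in electronic energy above the minimum at the reactant end of the path in the gas phase comes to 29.0 kcal/mol at B3LYP-D3(BJ)/def2-SVP, 29.6 kcal/mol at B3LYP-D3(BJ)/6-31G(d), 35.8 kcal/mol at M06-2X/def2-TZVP, 31.5 kcal/mol at PBE0-D3(BJ)/def2-SVP and 34.1 kcal/mol at ωB97M-V/def2-TZVP. The blind forecast of 36.0 kcal/mol for the barrier in electronic energy above the minimum at the reactant end of the path at ωB97M-V/def2-TZVP//B3LYP-D3(BJ)/def2-SVP in the gas phase turned out 1.9 kcal/mol too high, which counts as a hit. For the step as a whole the calculation has a reaction energy that comes to 3.7 kcal/mol in electronic energy between the minima at the two ends of the path at ωB97M-V/def2-TZVP//B3LYP-D3(BJ)/def2-SVP in the gas phase. Next comes the effect of a surrounding medium, taken first with toluene: the barrier, counted from the reactant at its lowest located minimum, falls by 1.6 kcal/mol on the way from the gas phase into the SMD (solvation model based on density) continuum model of toluene, at B3LYP-D3(BJ)/def2-SVP, in electronic energy. With acetonitrile in its place, the barrier, counted from the reactant at its lowest located minimum, falls by 3.5 kcal/mol on the way from the gas phase into the SMD (solvation model based on density) continuum model of acetonitrile, at B3LYP-D3(BJ)/def2-SVP, in electronic energy.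

The bonds themselves come next, beginning at the carbon that gives up the hydrogen. The optimised structures show H2-C2 measuring 1.10 Å at the reactant end of the path and then H2-C2 measuring 1.23 Å at the transition state. The forecast of 1.40 Å for H2-C2 turned out 0.17 Å too long. On the sulfur side the calculation has H2-S9 measuring 1.36 Å at the product end of the path and H2-S9 measuring 1.86 Å at the transition state. The forecast of 1.66 Å for H2-S9 turned out 0.20 Å too short. The cleaving carbon-oxygen bond shows C6-O5 measuring 1.46 Å at the reactant end of the path and then C6-O5 measuring 2.18 Å at the transition state.

Lengths alone leave open how far each bond has come, and bond orders speak to that. The bond orders are of Wiberg's kind, in the IAO basis and the charges are IAO charges, at B3LYP-D3(BJ)/def2-SVP. The saddle point has an H2-S9 bond order of 0.29 at the transition state, an H2-C2 bond order of 0.61 and a C6-O5 bond order of 0.24. Around the ring it also has a C2-C6 bond order of 1.32, an O5-C7 bond order of 1.54 and a C7-S9 bond order of 1.29. H2-C2 has made 36% of its change in bond order, and H2-S9 has made 31% of its change in bond order. C6-O5 has made 73% of its change in bond order. On average the three forming and breaking bonds stand at 47% of their change in bond order. The same saddle point carries a synchronicity of 0.72 at the transition state. As to the sequence, along the path H2-C2 lags behind C6-O5, and along the path H2-C2 and H2-S9 change together. The path has a single stage. The blind forecast that the transition state would be central holds: the saddle point is central.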